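Question: for the step `CC[C:3]#[N+:7][CH2-:8].C[C:5]([N+](=O)[O-])=[CH2:6]>>CC[C:3]1=[N:7][CH2:8][C@:5](C)([N+](=O)[O-])[CH2:6]1`, which bonds are made and broken, what stands at the reacting atoms, and how does this step stand in its class?

The bonds to be made are C3-C6 and C8-C5. The step drawn here, read from left to right, is a 1,3-dipolar cycloaddition of a nitrile ylide to an alkene. The nitrile ylide `[CH2-:8][N+:7]#[C:3]CC` has C3 joined by a triple bond to N7, which carries the formal positive charge. N7 is also bonded to C8, a methylene carbon with the formal negative charge, and C3 carries an ethyl group. The alkene `[CH2:6]=[C:5](C)[N+](=O)[O-]` has C5 and C6 joined by a double bond; C5 carries a methyl group and a nitro group, and C6 is a methylene end. On the product side stands one molecule, `CC[C:3]1=[N:7][CH2:8][C@:5](C)([N+](=O)[O-])[CH2:6]1`, with a single five-membered ring. No bond is drawn as broken outright. C6-C5 drops to a single bond. C3 and N7 are joined by a double bond in the product, and N7 and C8 carry no formal charge there. C5 has four different substituents in the product and is drawn with a defined configuration.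

Both levels are run on one set of geometries, from B3LYP-D3(BJ)/def2-SVP; all energies are electronic energies in the gas phase; by reaction energy is meant the difference between the separate, relaxed molecules of the two sides. From M06-2X/def2-TZVP to ωB97M-V/def2-TZVP this step's reaction energy goes from -75.9 kcal/mol to -80.0 kcal/mol, a shift of -4.1 kcal/mol. Among the 262 steps counted for this class, shifts run from -4.3 kcal/mol to -3.4 kcal/mol in eight cases of ten, with a median of -3.8 kcal/mol; this step is among those counted and lies inside that span. With a further step of this class in hand, take 3.8 kcal/mol off its reaction energy at M06-2X/def2-TZVP to estimate the one at ωB97M-V/def2-TZVP, allowing 0.5 kcal/mol, that span's farthest reach from its median; it is the shift's spread that the margin measures: how near either level comes to the true value is another matter. This step by the rule: -75.9 kcal/mol less 3.8 kcal/mol comes to -79.7 kcal/mol; the value computed at ωB97M-V/def2-TZVP is -80.0 kcal/mol, 0.3 kcal/mol away, inside the margin.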